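What has to be known before any number is trusted for `N#C[C:1]1=[CH:9][CH:7]=[CH:8]C1.C[C:5]#[C:4]C#N>>C[C:5]1=[C:4](C#N)[C@H:8]2C[C@:1]1(C#N)[CH:9]=[CH:7]2`? The forecaster reasoned that a cyano group on each of the two molecules left neither of them a good donor. The step drawn here, read from left to right, is a Diels-Alder reaction with an alkyne as the dienophile. Partner A is `N#C[C:1]1=[CH:9][CH:7]=[CH:8]C1`, which bears C1, C7, C8 and C9, and partner B is `C[C:5]#[C:4]C#N`, which bears C4 and C5.

What can be read off the drawing? C1 carries one cyano group and C8 carries hydrogen. C4 carries the other cyano group and C5 a methyl group. The bonds that must form are C1-C5 and C8-C4. The triple bond C5-C4 ends as a double bond, C9-C7 gains double-bond character, and C1-C9 and C7-C8 drop to single bonds.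

What follows from all this is a matter of judgement, and the judgement came before any calculation. The forecaster judged the pairing electronically mismatched. It expected a barrier clearly above that of a plain diene with an electron-poor alkyne, with a quaternary centre being built at C1 as well. The forecaster mistook C4 for the more electron-poor alkyne carbon, which is in fact C5, the one farther from the cyano group. It argued that the cyano group on C1 would meet the methyl group on C5. The forecaster concluded that C1-C5 would be noticeably longer than C8-C4 at the transition state. The forecaster expected the step to be exothermic but not extremely so, and it pictured a central transition state.

Now the geometry: how long is each new bond at the saddle point? The optimised structure has C1-C5 measuring 2.26 Å at the transition state. The forecast of 2.40 Å for C1-C5 is 0.14 Å longer than the calculated value and counts as a hit. And the other new bond? Here the structure shows C8-C4 measuring 2.20 Å. The forecast of 2.12 Å for C8-C4 is 0.08 Å shorter than the calculated value and counts as a hit. Set side by side, C8-C4 at the transition state, 2.20 Å, is shorter than C1-C5, 2.26 Å. What are these lengths to be measured against? The path ends with C1-C5 measuring 1.56 Å at the product end of the path and C8-C4 measuring 1.55 Å.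

How far a bond has come takes a bond order to answer, and the scheme has to be named: charges are IAO charges and bond orders are Wiberg bond orders in the IAO basis, at B3LYP-D3(BJ)/def2-SVP. The saddle point holds C1-C5 with a bond order of 0.32 at the transition state and C8-C4 with a bond order of 0.33. On the scale from one end of the path to the other, C1-C5 has made 34% of its change in bond order, and C8-C4 has made 34% of its change in bond order. What of the bonds that are being rearranged? The alkyne unit has C5-C4 with a bond order of 2.25. The five-membered ring shows C9-C7 with a bond order of 1.44, C1-C9 with a bond order of 1.37 and C7-C8 with a bond order of 1.43. Does either new bond stand apart? At the transition state, C8-C4 and C1-C5 are about equally far along, with a synchronicity of 0.99 at the transition state. And the profile? The path has a single stage. On average the two forming bonds stand at 34% of their change in bond order at the transition state. As to the place of the transition state on the path, the blind forecast that the transition state would be central does not hold: this is an early transition state.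

Which way has charge moved by then? Partner A has given up 0.09 e of charge at the transition state, and partner B has taken up 0.09 e of charge at the transition state. The frontier orbitals give the matching question, and they answer it by their gaps: the gap from the HOMO of partner B to the LUMO of partner A at B3LYP-D3(BJ)/def2-SVP, 6.0 eV, is larger than the gap from the HOMO of partner A to the LUMO of partner B at B3LYP-D3(BJ)/def2-SVP, 5.5 eV.

What does reaching this geometry cost? Energies need a stated convention: unless something else is named, barriers are counted from the separated molecules and given in electronic energy with zero-point energy, in the gas phase, at ωB97M-V/def2-TZVP//B3LYP-D3(BJ)/def2-SVP. The calculation charges 16.8 kcal/mol of electronic energy to distort partner A into its transition-state shape at B3LYP-D3(BJ)/def2-SVP in the gas phase. Then comes 15.8 kcal/mol of electronic energy to distort partner B into its transition-state shape at B3LYP-D3(BJ)/def2-SVP in the gas phase. Opposite these stands an electronic interaction energy of -16.8 kcal/mol between the two distorted partners at the transition state at B3LYP-D3(BJ)/def2-SVP in the gas phase. How does the whole step end? Its balance is a reaction energy of -30.1 kcal/mol in electronic energy with zero-point energy between the separate, relaxed molecules of the two sides at ωB97M-V/def2-TZVP//B3LYP-D3(BJ)/def2-SVP in the gas phase. How high, then, is the climb? One figure is a barrier of 15.7 kcal/mol in electronic energy above the separated molecules at B3LYP-D3(BJ)/def2-SVP in the gas phase. Last comes a barrier of 20.9 kcal/mol in electronic energy with zero-point energy above the separated molecules at ωB97M-V/def2-TZVP//B3LYP-D3(BJ)/def2-SVP in the gas phase. The blind forecast of 24.0 kcal/mol for the barrier in electronic energy with zero-point energy above the separated molecules at ωB97M-V/def2-TZVP//B3LYP-D3(BJ)/def2-SVP in the gas phase lies 3.1 kcal/mol over the calculated value.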